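`C[CH2:5]C.O=[C:4]1CCC[NH:2]1`

C5-C4 forms, N2-H5 forms, C5-H5 breaks and C4-N2 breaks in this reaction: `C[CH2:5]C.O=[C:4]1CCC[NH:2]1>>C[CH:5](C)[C:4](=O)CCC[NH2:2]`. A carbon-carbon bond forms, a hydrogen-nitrogen bond forms, a carbon-hydrogen bond breaks and a carbon-nitrogen bond breaks: this step and the other members of its class, steps that start from two molecules, taken from a public data set and computed anew, share this pattern of bonds. Of a structure only the changing bonds, and which of them have an atom in common, decide on membership; 10 non-hydrogen atoms is the largest member's size.

What are the two molecules? One is propane, an open chain of three carbons. C5 is its central carbon: it bears two methyl groups and two hydrogens, and H5 is one of those hydrogens. The other is a cyclic amide whose ring has five atoms: N2, C4 and three methylene groups.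

What sits at the reacting atoms of the amide? C4 is the carbonyl carbon: it bears a doubly bonded oxygen and is joined to N2 and to a methylene group. N2 bears one hydrogen and is joined to C4 and to another methylene group.

What happens to each partner? C5-H5 breaks and N2-H5 forms: H5 exchanges C5 for N2. C4-N2 breaks and C5-C4 forms: C4 exchanges N2 for C5. All four changes belong to the same step. C5, H5, N2 and C4 are the reacting atoms, and at the saddle point they form a ring of four atoms.

What is new in the product? The amide ring is open. C4 is now a ketone carbon joined to C5, which bears two methyl groups and one hydrogen. N2 ends the chain as a primary amino group with two hydrogens, the former H5 among them.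

In this class two molecules meet at the saddle point; level, geometries and harmonic frequencies: B3LYP-D3(BJ)/def2-SVP; ideal gases, 298.15 K, 1 atm each; barriers count from the separated molecules. A Gibbs free energy of activation adds to the electronic barrier the changes in zero-point energy, thermal enthalpy and, times minus the temperature, entropy. This step's barrier: 74.9 kcal/mol in electronic energy, 84.3 kcal/mol in free energy; the correction is +9.4 kcal/mol. +12.3 kcal/mol is the entropy term by itself: where two molecules moved and turned freely, one unit does so at the saddle point, and the rest has become vibration. Counted over 130 of the class's steps, the correction has a median of +9.7 kcal/mol; the middle four fifths reach from +8.3 kcal/mol to +11.2 kcal/mol; the step told here lies inside that range. For a further step of the class: its electronic barrier plus 9.7 kcal/mol, margin 1.5 kcal/mol: enough in at least four of five counted steps. Here: 84.6 kcal/mol by the sum, 84.3 kcal/mol by the calculation: 0.3 kcal/mol apart, inside the margin.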